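Student: How high is the barrier when the carboxyl carbon in `CC(C)(N=O)C(=O)O` shifts from carbon to the nitroso oxygen, and how close does a forecast made from the drawings alone come?

Let us begin with what the forecaster could see. It had the two drawn structures, the list of changing bonds, and the names of the level and the medium. It had no energy, no distance and no bond order from any calculation.

The drawings themselves say this much. In the reactant `C[C:3](C)([N:2]=[O:9])[C:7](=O)O`, C3 carries two methyl groups, the nitroso nitrogen N2 and the carboxyl carbon C7. In the product `C[C:3](C)=[N:2][O:9][C:7](=O)O`, C7 is attached to O9. Between the two pictures C7-C3 breaks and C7-O9 forms. The drawn O9-N2 bond drops to a single bond, and C3-N2 rises to a double bond. The four atoms C3, N2, O9 and C7 make up a ring of four atoms at the transition state.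

Now the reasoning from the structures. The forecaster pictured C7 as a bridge between the carbon that gives it up and the oxygen that receives it. It reasoned that the carboxyl carbon should suit this role, and it thought that the two methyl groups on C3 would steady positive character arising there. The forecaster argued that a small cyclic arrangement would nonetheless be costly, since a carbon-carbon bond is cleaved while the nitrogen-oxygen double bond is weakened. The forecaster judged that the cost of the ring and of the partly broken bonds should offset the pull of a product thought to be more stable, so it expected a transition state of central character. The forecaster expected the forming bond to be the shorter of the two, since it thought that carbon-oxygen bonds are shorter by nature than carbon-carbon ones.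

Now the calculation, geometry before energy. The saddle point shows C7-C3 at 2.02 Å and C7-O9 at 1.70 Å at the transition state. A word on terms: by bond order is meant the Wiberg bond order in the IAO basis, by charge the IAO charge, at B3LYP-D3(BJ)/def2-SVP on the data set's geometries. The two bonds to C7 show a C7-C3 bond order of 0.37 at the transition state and a C7-O9 bond order of 0.56. Beside them in the ring the calculation gives an O9-N2 bond order of 1.42 and a C3-N2 bond order of 1.36. On how far each has come: C7-C3 has made 60% of its change in bond order, and C7-O9 has made 52% of its change in bond order. For the pair, on average the two forming and breaking bonds stand at 56% of their change in bond order. The charges that the calculation gives for the bridge are a charge of 0.54 e on C7, a charge of -0.21 e on O9 and a charge of 0.03 e on C3.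

Your question about height needs a convention: unless something else is named, an energy here is an electronic energy at B3LYP-D3/TZVP in the gas phase, and a barrier is counted from the reactant as the data set optimised it on its own. The saddle point and the energies, at B3LYP-D3/TZVP, come from the RGD1 data set, which assigned the saddle point to this reaction with a trained classifier and reports no path followed from it at a DFT level; ours, on the data set's geometries, are the bond orders and charges, at B3LYP-D3(BJ)/def2-SVP. The data set lists this step in the opposite direction: the side told here as the reactant is the one that it lists as the product, and the barrier told here is counted from the data set's own energies of the saddle point and of that side.

For the shift of C7 the calculation gives a barrier of 57.6 kcal/mol in electronic energy at B3LYP-D3/TZVP in the gas phase (above the reactant as the data set optimised it on its own). Between the two sides it gives a reaction energy of -20.3 kcal/mol in electronic energy at B3LYP-D3/TZVP in the gas phase (between the molecules of the two sides, each as the data set optimised it on its own). For the way back it gives a reverse barrier in electronic energy at B3LYP-D3/TZVP in the gas phase (above the product as the data set optimised it on its own) that comes to 77.9 kcal/mol.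

That leaves the verdicts, item by item. On the breaking bond: the blind forecast of 2.05 Å for C7-C3 at the transition state came out 0.03 Å too long, which counts as a hit. On the forming bond: the forecast of 1.95 Å for C7-O9 came out 0.25 Å too long. On the character of the saddle point: the blind forecast that the transition state would be central holds: this is a central transition state. On the height: the blind forecast of 38.0 kcal/mol for the barrier in electronic energy at B3LYP-D3/TZVP in the gas phase (above the reactant as the data set optimised it on its own) came out 19.6 kcal/mol too low.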